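`CC[C@@H]1[C@@H](C(=O)OC)[C@:4]2(C)[N:2]=[CH:8][C@H:5]1[N:3]=[N:9]2>>CC[C@@H]1[C@@H](C(=O)OC)[C:4](C)=[N:2][CH:8]=[CH:5]1.[N:3]#[N:9]`

`COC(=O)[C@@H]1[C@@H]([N+](=O)[O-])[C@H:5]2[CH:8]=[N:2][C@:4]1(C)[N:9]=[N:3]2>>COC(=O)[C@@H]1[C@@H]([N+](=O)[O-])[CH:5]=[CH:8][N:2]=[C:4]1C.[N:3]#[N:9]`

Read from left to right, both reactions drawn here are of one class: each is a retro-Diels-Alder loss of dinitrogen from the bridged adduct of an azine and an alkene or allene.

The ethyl member and the nitro member are built on the same cage, and their reacting atoms carry the same labels. Each starting molecule has two bridgehead carbons, C4 and C5, joined by three bridges of two atoms each. One bridge is N2 and C8, joined by a double bond; a second is N3 and N9, also joined by a double bond; the third is a pair of saturated ring carbons. C4 carries a methyl group and C5 carries a hydrogen. Of the saturated pair, the carbon bonded to C4 carries the methyl ester in both members.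

Two bonds break, C4-N9 and N3-C5. The N9-N3 bond rises to a triple bond, C4-N2 rises to a double bond, C5-C8 rises to a double bond, and C8-N2 drops to a single bond.

The one change is on the other carbon of the saturated pair, the one bonded to C5: it carries an ethyl group in the ethyl member and a nitro group in the nitro member. That group stands next to C5, a reacting atom, and the ring carbon that holds it neither makes nor breaks a bond in the drawing.

Each reaction gives dinitrogen and a six-membered ring with one nitrogen and two double bonds in it, with the methyl group, the ester and the changed group still in place.

A gap is called only where it is larger than 1.0 kcal/mol; electronic energy and the level B3LYP-D3(BJ)/def2-SVP apply to every barrier here; a barrier means, for both members, the height above the reactant at its lowest located minimum; each structure is the one optimised in the gas phase, with the solvent model added by a single-point calculation.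

The barriers in the gas phase are 6.8 kcal/mol for the ethyl member and 6.1 kcal/mol for the nitro member: 0.7 kcal/mol apart, and so too close to call.

The ethyl member's barrier stands at 8.8 kcal/mol and the nitro member's at 7.5 kcal/mol in a conductor-like polarizable continuum model of acetonitrile; the nitro member's is the lower by 1.3 kcal/mol.

Going from the gas phase to the conductor-like model of acetonitrile, the barrier of the ethyl member moves by +2.0 kcal/mol, that of the nitro member by +1.4 kcal/mol; taken as the nitro member's barrier less the ethyl member's, the gap is -0.7 kcal/mol in the gas phase and -1.3 kcal/mol in the conductor-like model of acetonitrile, a move of 0.6 kcal/mol.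

For the 416 pairs counted in this class, which 385 reactions make up, a gap moves by 0.1 kcal/mol in the median where a barrier moves by 1.7 kcal/mol (sizes alone), and by 0.3 kcal/mol or less in eight pairs of ten; of the 71 pairs whose gap is called in the gas phase, the order in the conductor-like model of acetonitrile is the same in 44, the reverse in none and too close to call in 27; the class's count takes in this pair too.

If a further pair of this class is in question, the gap in the gas phase stands for the gap in the conductor-like model of acetonitrile, give or take 0.3 kcal/mol in eight cases of ten; a barrier by itself moves by 1.7 kcal/mol in the median, at least twice as far as a gap (0.1 kcal/mol); these numbers leave aside how near the continuum model comes to the truth.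

The gap of this pair moves by 0.6 kcal/mol, which lies beyond the 0.3 kcal/mol that covers eight cases of ten; and an order that cannot be called in the gas phase is called in the conductor-like model of acetonitrile: the lower barrier is the nitro member's.

How often such an estimate holds was counted on some computed cases of the class; for further cases it may hold less often.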